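Start at the reactant end of the path, where every bond is still as drawn. One molecule is the diazo compound `C[C:7](C#N)=[N+:1]=[N-:8]`. C7 carries a methyl group and a cyano group and is double-bonded to N1, and N1 is double-bonded to the end nitrogen N8. N1 bears the formal plus charge and N8 the formal minus charge. The other molecule is the thiocarbonyl compound `C[CH:6]=[S:4]`, with a methyl group and a hydrogen on C6 and a double bond from C6 to S4. The drawn product is `C[C@@:7]1(C#N)[N:1]=[N:8][C@H:6](C)[S:4]1`. The step drawn here, read from left to right, is a 1,3-dipolar cycloaddition of a diazo compound to a thiocarbonyl group.

Now read the two sides against each other. Two bonds form: C7-S4 and N8-C6. C7-N1 drops to a single bond, and S4-C6 drops to a single bond. N1-N8 is drawn double on both sides. The ring in the product has five atoms: C7, N1, N8, C6 and S4. No atom leaves: the product holds everything that the two starting molecules brought, the cyano group included. The formal charges on N1 and N8 are gone in the drawn product. C7 now has S4, N1, the methyl group and the cyano group on it, C6 has S4, N8, the methyl group and a hydrogen, and both are drawn as stereocentres.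

To put figures on this, the footing comes next. What follows is electronic energy at B3LYP-D3(BJ)/def2-SVP in the gas phase, with each barrier counted from the complex of the two partners, wherever nothing else is named. Bond orders are Wiberg bond orders in the IAO basis and charges are IAO charges.

Where on the path does the transition state lie? The transition state is reached at 41% of the stretch of the path in which the bonds change. The atoms to look at are C7 and S4, and N8 and C6. Once 41% of the stretch of the path in which the bonds change lies behind, the electronic energy at B3LYP-D3(BJ)/def2-SVP in the gas phase has come to 8.3 kcal/mol above the complex of the two partners; C7-S4 measures 2.50 Å (bond order 0.30), N8-C6 measures 2.17 Å (0.34).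

How high is the climb? The calculation gives an 8.3 kcal/mol barrier at B3LYP-D3(BJ)/def2-SVP in the gas phase, in electronic energy, above the complex of the two partners. Beside it stands a 9.9 kcal/mol barrier at ωB97M-V/def2-TZVP//B3LYP-D3(BJ)/def2-SVP in the gas phase, in electronic energy, above the complex of the two partners.

How far have the two forming bonds come at the transition state? The two forming bonds have made 31% of their change in bond order at the transition state, on average: by that measure (under 40% early, over 60% late) it is early; where it lies on the way, in per cent of the stretch, is another measure. Along the path the bonds change in one stage.

Now move on along the path and look again at C7-S4 and N8-C6. Once 96% of the stretch of the path in which the bonds change lies behind, the electronic energy at B3LYP-D3(BJ)/def2-SVP in the gas phase has come to 16.4 kcal/mol below the complex of the two partners; C7-S4 measures 2.04 Å (bond order 0.85), N8-C6 measures 1.52 Å (0.95). The path goes on beyond the point at 96% of that stretch: the energy there is still 5.4 kcal/mol above the minimum at the product end of the path. The whole step comes to a -21.8 kcal/mol reaction energy at B3LYP-D3(BJ)/def2-SVP in the gas phase, in electronic energy, between the minima at the two ends of the path. B3LYP-D3(BJ)/def2-SVP puts this step's reaction energy too high: on the same geometries ωB97M-V/def2-TZVP gives -30.4 kcal/mol.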